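In `C=C/[CH:1]=[N+:4](\C)[CH2-:6].C/[CH:2]=[CH:9]\CC#N>>C=C[C@@H:1]1[N:4](C)[CH2:6][C@@H:9](CC#N)[C@H:2]1C`, a vinyl group sits on C1, a methyl group sits on N4, and C6 is a bare methylene end. N4 carries the formal positive charge and C6 the formal negative charge. On the other molecule, C2 bears a methyl group and C9 a cyanomethyl group, and a double bond joins these two carbons. The step drawn here, read from left to right, is a 1,3-dipolar cycloaddition of an azomethine ylide to an alkene. Partner A is `C=C/[CH:1]=[N+:4](/[CH2-:6])C`, which bears C1, N4 and C6, and partner B is `C/[CH:2]=[CH:9]\CC#N`, which bears C2 and C9. Charges are IAO charges and bond orders are Wiberg bond orders in the IAO basis, at B3LYP-D3(BJ)/def2-SVP.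

Which bonds have to change? C1-C2 and C6-C9 form, so two new bonds close a ring of five atoms. C1-N4 drops to a single bond, and C2-C9 drops to a single bond. No bond breaks as drawn. N4 ends as a neutral ring nitrogen that keeps its methyl group, and C1 keeps the vinyl group.

Which of the two new bonds should run in front? From the structures one would expect the two ends of the ylide to differ. The forecaster reasoned that the vinyl group would delocalize negative charge away from C1. C6 should then be the more localized and more nucleophilic end. The forecaster judged the alkene to be unactivated. It reasoned, probably mistakenly, that the cyanomethyl group would make C9 slightly the better electrophilic site, a role that more likely falls to the far carbon, C2. On that reasoning, both effects should carry C6-C9 further along than C1-C2 at the transition state. It expected C1-C2 to stay the longer of the two forming bonds. The forecaster argued that an unactivated alkene and a vinyl-stabilised ylide would give a barrier clearly above that of an electron-poor alkene.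

What does the saddle point look like? The calculation follows the exo path, and the reacting atoms form a ring of five atoms there. The path has a single stage. The optimised structure has a single imaginary frequency of 310i cm-1 and lengths of 2.45 Å for C1-C2 and 2.39 Å for C6-C9 at the transition state. The forecast of 2.36 Å for C1-C2 was 0.09 Å too short, which counts as a hit. For C6-C9, the forecast of 2.20 Å for C6-C9 was 0.19 Å too short.

How far has each bond come at that point? The new bonds show a C1-C2 bond order of 0.24 and a C6-C9 bond order of 0.29, while the two drawn double bonds carry a C1-N4 bond order of 1.26 and a C2-C9 bond order of 1.59. C1-C2 stands at 23% of its change in bond order, and C6-C9 stands at 28% of its change in bond order. This is an early transition state. The balance between the two bonds comes to a synchronicity of 0.91 at the transition state. On that balance, the blind forecast that C6-C9 would be further along than C1-C2 at the transition state does not hold: at the transition state, C6-C9 and C1-C2 are about equally far along.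

Which way does charge pass between the molecules? Partner A has given up 0.14 e of charge at the transition state, and partner B has taken up 0.14 e of charge at the transition state.

How high is the climb, and where does the step end? Energies are given in enthalpy at ωB97M-V/def2-TZVP//B3LYP-D3(BJ)/def2-SVP in the gas phase and a barrier is counted from the separated molecules, unless something else is named. The calculation gives a barrier of -0.7 kcal/mol at ωB97M-V/def2-TZVP//B3LYP-D3(BJ)/def2-SVP in the gas phase, in enthalpy, above the separated molecules. The step also has a barrier of 4.9 kcal/mol at ωB97M-V/def2-TZVP//B3LYP-D3(BJ)/def2-SVP in the gas phase, in enthalpy, above the complex of the two partners. The minus sign means that the saddle point lies below the separated molecules, which first bind to a complex 5.6 kcal/mol below them. The blind forecast of 13.5 kcal/mol for the barrier in enthalpy above the separated molecules at ωB97M-V/def2-TZVP//B3LYP-D3(BJ)/def2-SVP in the gas phase was 14.2 kcal/mol too high. The step ends with a reaction energy of -66.9 kcal/mol at ωB97M-V/def2-TZVP//B3LYP-D3(BJ)/def2-SVP in the gas phase, in enthalpy, between the separate, relaxed molecules of the two sides.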